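Let us start with what is drawn on the board. Both reactions use the same azide, `N#CC[N:9]=[N+:8]=[N-:3]`, with the cyanomethyl group on N9 and a bare nitrogen, N3, at the terminal end of the chain. One alkyne is `[CH:2]#[C:5]CC(=O)OC`: its C5 carries a methylene bearing the ester group, and its C2 carries hydrogen. The other alkyne is `[CH:2]#[C:5]c1ccncc1`: here C5 carries the 4-pyridyl ring directly, and C2 again carries hydrogen. Written out with labels, the reactions are `N#CC[N:9]=[N+:8]=[N-:3].COC(=O)C[C:5]#[CH:2]>>COC(=O)C[c:5]1[n:9](CC#N)[n:8][n:3][cH:2]1` and `N#CC[N:9]=[N+:8]=[N-:3].c1cc([C:5]#[CH:2])ccn1>>N#CC[n:9]1[n:8][n:3][cH:2][c:5]1-c1ccncc1`. Two new bonds must form: N9-C5 and N3-C2. The group that differs stands on C5, an atom that gains a bond, and the cyanomethyl group stands on its future neighbour N9.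

What should that one change do? The forecaster reasoned that the ester group could not conjugate with the triple bond across the methylene. The forecaster pictured the 4-pyridyl ring conjugated directly with the triple bond. That ring should lower the alkyne orbital that accepts density from the azide. The forecaster judged that any cost of placing the ring next to the cyanomethyl group would largely cancel against the methylene ester. Conjugation lost at the transition state should temper the advantage in part. The forecaster expected the 4-pyridyl member to have the lower barrier and guessed a size for the gap.

Unless the sentence names something else, read every energy as electronic energy at ωB97M-V/def2-TZVP on geometries from B3LYP-D3(BJ)/def2-SVP in the gas phase and every barrier as measured from the separated molecules. On the direction of the change, the blind forecast that the 4-pyridyl member would have the lower barrier does not hold: the barrier in electronic energy above the separated molecules at ωB97M-V/def2-TZVP//B3LYP-D3(BJ)/def2-SVP in the gas phase for the 4-pyridyl member, 17.3 kcal/mol, is higher than that for the (methoxycarbonyl)methyl member, 15.7 kcal/mol. The blind forecast of 1.5 kcal/mol for the gap by which the 4-pyridyl member would lie below the other, both barriers taken in electronic energy above the separated molecules at ωB97M-V/def2-TZVP//B3LYP-D3(BJ)/def2-SVP in the gas phase, came out 3.1 kcal/mol too large. Set side by side, the barrier in electronic energy above the separated molecules at ωB97M-V/def2-TZVP//B3LYP-D3(BJ)/def2-SVP in the gas phase of the 4-pyridyl member lies 1.6 kcal/mol above that of the (methoxycarbonyl)methyl member.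

Now we turn to the two saddle points, one bond at a time. By bond order is meant the Wiberg bond order in the IAO basis, at B3LYP-D3(BJ)/def2-SVP. The group sits on C5. The bond to ask about is N9-C5, and then N3-C2. We mark both distances on each drawing. N3-C2 at the transition state of the (methoxycarbonyl)methyl member, 2.12 Å, is shorter than N9-C5, 2.25 Å. N9-C5 at the transition state of the 4-pyridyl member, 2.24 Å, is longer than N3-C2, 2.11 Å. Across the pair, the two members are about the same in the N9-C5 distance, the N3-C2 distance, the share of its change in bond order that N9-C5 has made and the share of its change in bond order that N3-C2 has made, all at the transition state. As for where each saddle point sits along its path, the transition state is early in both members.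

Next we go to the end of the path. Each product, `COC(=O)Cc1cnnn1CC#N` on one side and `N#CCn1nncc1-c1ccncc1` on the other, holds a five-membered ring of three nitrogens and two carbons. For these two endpoints, the reaction energy in electronic energy between the separate, relaxed molecules of the two sides at ωB97M-V/def2-TZVP//B3LYP-D3(BJ)/def2-SVP in the gas phase for the 4-pyridyl member, -72.9 kcal/mol, is higher than that for the (methoxycarbonyl)methyl member, -78.2 kcal/mol. One more pair of barriers goes on the board: the barrier in electronic energy above the separated molecules at B3LYP-D3(BJ)/def2-SVP in the gas phase for the 4-pyridyl member, 11.5 kcal/mol, is higher than that for the (methoxycarbonyl)methyl member, 8.7 kcal/mol.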